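`CC(C)(C)[C@@H:8](C)[C:9](=O)[N:5]=[N+:6]=[N-:1]>>CC(C)(C)[C@@H:8](C)[N:5]=[C:9]=O.[N:6]#[N:1]`

`COC(=O)C[C@H:8](C)[C:9](=O)[N:5]=[N+:6]=[N-:1]>>COC(=O)C[C@H:8](C)[N:5]=[C:9]=O.[N:6]#[N:1]`

The two reactions drawn here belong to one class: read from left to right, each is a Curtius rearrangement.

Common to both reactions is the reacting core. Each reactant is an acyl azide: the carbonyl carbon C9 is bonded to C8 on one side and to N5 on the other, and N5 opens the azide chain that runs on through N6 to N1, with a formal positive charge on N6 and a formal negative charge on N1. C8 is a stereocentre that carries one hydrogen and one methyl group in both molecules. In each reaction the bond C8-N5 forms, while C8-C9 and N5-N6 break, and C9-N5 rises to a double bond and N6-N1 to a triple bond. The one change from member to member is the fourth substituent on C8. In the tert-butyl member it is a tert-butyl group, a quaternary carbon with three methyl groups. In the (methoxycarbonyl)methyl member it is a methylene carbon joined to the carbonyl of a methyl ester. Either group stands directly on C8, an atom of the forming bond and of one breaking bond, and neither takes part in any bond change as drawn. The products of each reaction are dinitrogen, made of N6 and N1, and an isocyanate in which N5 links C8 to C9, with C9 doubly bonded to its oxygen and the group on C8 intact.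

The numbers compared are electronic energies in the gas phase; gaps of 1.0 kcal/mol or less are left uncalled; a barrier means, for both members, the height above the reactant at its lowest located minimum; the energies at both levels rest on the geometries optimised at B3LYP-D3(BJ)/def2-SVP.

At B3LYP-D3(BJ)/def2-SVP one finds a barrier of 33.9 kcal/mol for the tert-butyl member and of 36.1 kcal/mol for the (methoxycarbonyl)methyl member, a gap of 2.2 kcal/mol with the tert-butyl member as the lower.

At B3LYP-D3(BJ)/def2-TZVP the calculation gives 28.6 kcal/mol for the tert-butyl member and 30.2 kcal/mol for the (methoxycarbonyl)methyl member: the tert-butyl member has the lower barrier, by 1.6 kcal/mol.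

The barriers move by -5.3 kcal/mol for the tert-butyl member and by -5.9 kcal/mol for the (methoxycarbonyl)methyl member between B3LYP-D3(BJ)/def2-SVP and B3LYP-D3(BJ)/def2-TZVP; the gap, the (methoxycarbonyl)methyl member's barrier less the tert-butyl member's, goes from +2.2 kcal/mol to +1.6 kcal/mol: a move of 0.6 kcal/mol.

Among 238 counted pairs that 183 reactions of the class form, a barrier's move has a median size of 5.8 kcal/mol, a gap's move one of 0.2 kcal/mol, and eight of ten gaps move by no more than 0.6 kcal/mol; 100 of the pairs have a gap that is called at B3LYP-D3(BJ)/def2-SVP: at B3LYP-D3(BJ)/def2-TZVP the order is kept in 85 of these, turned round in none and too close to call in 15; this pair is among those counted.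

For a further pair of this class, carry the gap over from B3LYP-D3(BJ)/def2-SVP to B3LYP-D3(BJ)/def2-TZVP unchanged and allow 0.6 kcal/mol, which covers eight cases of ten; a single barrier is another matter: its median move, 5.8 kcal/mol, is at least twice the gap's, 0.2 kcal/mol; these numbers are on the change of level alone, not on how true either level is.

Worked on this pair: a move of 0.6 kcal/mol, within the allowance of 0.6 kcal/mol; the order of the two holds, with the tert-butyl member the lower at B3LYP-D3(BJ)/def2-SVP as at B3LYP-D3(BJ)/def2-TZVP.

How often such an estimate holds was counted on some computed cases of the class; for further cases it may hold less often.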